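At the reactant end of the path, every bond is still as drawn on the left of the reaction: `C[C:8](/[CH:6]=[C:1](/c1ccncc1)[CH:5]=[CH2:7])=[C:3]=O>>C[C:8]1=[CH:6][C:1](c2ccncc2)=[CH:5][CH2:7][C:3]1=O`. The step drawn here, read from left to right, is a six-electron ring closure of a dienylketene to a cyclohexa-2,4-dienone.

The reactant has a backbone of six carbon atoms in the sequence C3, C8, C6, C1, C5, C7, with the oxygen on C3 at one end and the methylene carbon C7 at the other. C3 is the central carbon of the ketene: it is bonded to the oxygen and to C8, with a double bond to each, and it bears no further group. C8, the other ketene carbon, bears a methyl group and is joined to C6. C6 bears one hydrogen and is double-bonded to C1. C1 bears a pyridine ring, attached through the ring carbon opposite the ring nitrogen, and it is joined to C5. C5 bears one hydrogen and is double-bonded to C7, which bears two hydrogens.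

Of the two atoms that become bonded, C3 carries the oxygen and C7 carries hydrogens alone. The methyl group stands on C8, the neighbour of C3. The pyridine ring stands on C1, and C5 lies between C1 and C7.

One new bond forms: C3-C7 joins the two ends of the backbone and closes a ring of six carbon atoms. No bond breaks. Five other bonds change order. C3-C8 drops to a single bond, C6-C1 drops to a single bond, and C5-C7 drops to a single bond. C8-C6 rises to a double bond, and C1-C5 rises to a double bond. The carbon-oxygen bond is drawn double on both sides, and every hydrogen remains on the carbon that bears it on the left.

The product `C[C:8]1=[CH:6][C:1](c2ccncc2)=[CH:5][CH2:7][C:3]1=O` is a cyclic ketone. C3 is its carbonyl carbon, bonded to C7 and C8. C7 is a ring methylene between C3 and C5. The methyl group remains on C8, now double-bonded to C6, and the pyridine ring remains on C1, now double-bonded to C5.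

Energies are electronic, at B3LYP-D3(BJ)/def2-SVP in the gas phase, counted from the minimum at the reactant end of the path; how far a bond has come means the share made of its change in Wiberg bond order between the path's two ends. The step has a barrier of 6.3 kcal/mol and a reaction energy of -32.8 kcal/mol. At the saddle point C3-C7 measures 2.23 Å (bond order 0.26). The forming bond has come 25% of its way at the saddle point; the 138 steps of its class computed alike show a median of 27%, eight of ten between 25% and 29%: this step lies at the lower edge of that span, within a point of its end. Halved at the median of their reaction energies, -29.2 kcal/mol, these steps show a median of 25% at the saddle points of the more downhill half and of 28% in the other half: in this class the bonds have come less far at the saddle points of the more downhill steps; this step is of the more downhill half. Its class beside two others computed alike, in the order of their median reaction energies; each gives that median and the median of how far the bonds have come at the saddle points: 95 steps of the kind a 1,5-electrocyclisation of a C-vinyl azomethine ylide: -40.9 kcal/mol, 31%; this step's own class, 138 steps: -29.2 kcal/mol, 27%; 139 steps of the kind a Nazarov cyclisation: -5.5 kcal/mol, 41%. Within 2 points of the median of this step's class: there lie eight of ten or more of its steps, and so much a next step of the class has to allow for; less far the more downhill that next step is.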